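At the reactant end of the path, before any bond has started to change, the step holds two molecules, a sulfine and ethylene: `[CH2:1]=[S+:3][O-:5].[CH2:8]=[CH2:2]>>[CH2:1]1[S:3][O:5][CH2:2][CH2:8]1`.

As drawn, from left to right, this step is a 1,3-dipolar cycloaddition of a sulfine (a thiocarbonyl oxide) to an alkene.

What does the sulfine consist of? Its heavy atoms make an open chain of three, C1, S3 and O5, with S3 in the middle. C1 is a methylene end, joined to S3 by a double bond. O5 is the other end, joined to S3 by a single bond. The drawing puts a formal positive charge on S3 and a formal negative charge on O5, and the molecule as a whole is neutral.

What does the alkene bring? Ethylene is two methylene carbons, C8 and C2, joined by a double bond. It carries no formal charge.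

Which bonds are new? Two bonds form, C1-C8 and O5-C2. Each end of the three-atom chain of the sulfine thus takes up one carbon of ethylene: the carbon end goes to C8, the oxygen end to C2.

What happens to the bonds already there? C1-S3 drops to a single bond, and C8-C2 drops to a single bond. S3-O5 is drawn as a single bond on both sides of the arrow. Neither side of the drawing shows a bond that breaks, so the two molecules end up as one.

What is the product? It is `[CH2:8]1[CH2:2][O:5][S:3][CH2:1]1`, a saturated ring of five atoms. Going round it, the sequence is C1, S3, O5, C2, C8 and back to C1. The two formal charges of the sulfine are gone from the drawing, and S3 and O5 stand as neighbours in the ring.

What sits on the reacting atoms? Very little: C1, C8 and C2 each carry two hydrogens and nothing else. S3 is bonded to C1 and O5 alone, and O5 has S3 as its sole neighbour in the sulfine. Neither partner bears a substituent on or next to any reacting atom.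

Where on the path between these two ends does the saddle point lie? At that point the reacting atoms C1, S3, O5, C2 and C8 form a ring of five atoms.

A bond's progress is the share made of its change in Wiberg bond order from end to end of the path; the energies, electronic, in the gas phase, at B3LYP-D3(BJ)/def2-SVP, count from the complex of the two partners. 14.0 kcal/mol up to the saddle point, -43.2 kcal/mol from end to end of the path. The saddle point has C1-C8 at 2.20 Å (bond order 0.40) and O5-C2 at 2.24 Å (bond order 0.30). At the saddle point the two forming bonds have come 35% of their way on the mean; its class, 299 steps computed alike, has a median of 37%, with eight of ten from 33% to 39%: this step lies inside that span. Cut in two at their median reaction energy, -30.6 kcal/mol, these steps part so: the more downhill half has its saddle points at a median of 36%, the other half at 38%: in this class the bonds have come less far at the saddle points of the more downhill steps; this step is of the more downhill half. Three classes computed alike, in the order of their median reaction energies, each with that median and with the median of how far the bonds have come at its saddle points: 67 steps of the kind a diimide reduction of an alkyne: -89.5 kcal/mol, 15%; this step's own class, 299 steps: -30.6 kcal/mol, 37%; 32 steps of the kind a [2+2] cycloreversion of a cyclobutanone to a ketene and an alkene: +22.7 kcal/mol, 52%. Oxidised sulfur needs a larger basis than def2-SVP. With the geometries unchanged, a better level, ωB97M-V/def2-TZVP, gives this step a barrier of 22.6 kcal/mol. On the same geometries ωB97M-V/def2-TZVP puts this step's reaction energy about 10 kcal/mol higher than B3LYP-D3(BJ)/def2-SVP does, which would make it about -33 kcal/mol. At ωB97M-V/def2-TZVP the median reaction energy for this step's class would be about -27 kcal/mol in place of -30.6 kcal/mol.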